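How far along its path does the saddle point of the step `CC(C)(C)[N+:1](=[CH2:7])[O-:6].OC[C:2]#[CH:3]>>CC(C)(C)[N:1]1[CH2:7][CH:3]=[C:2](CO)[O:6]1` lie, and where does that place it among the steps of its class?

The bonds to be made are C7-C3 and O6-C2. C7-N1 drops to a single bond, and C3-C2 goes from a triple bond to a double bond. The bond between N1 and O6 is drawn single on both sides. Every pair of atoms bonded in the two reactants stays bonded in the product. As drawn, from left to right, this step is a 1,3-dipolar cycloaddition of a nitrone to an alkyne.

One reactant, `[CH2:7]=[N+:1]([O-:6])C(C)(C)C`, is the nitrone. Its reacting atoms run in a chain, C7, N1, O6. C7 is a methylene end bearing two hydrogens and doubly bonded to N1. N1 carries the formal positive charge and a tert-butyl group, which therefore stands next to both C7 and O6. O6 is bonded to N1 alone and carries the formal negative charge. The other reactant, `[CH:3]#[C:2]CO`, is the alkyne. C3 is its terminal carbon and bears one hydrogen. C2 bears the hydroxymethyl group, whose oxygen has no part in the bond changes of this step.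

As drawn, the step joins the methylene end C7 to the hydrogen-bearing C3, and O6 to the substituted C2. The product, `CC(C)(C)[N:1]1[CH2:7][CH:3]=[C:2](CO)[O:6]1`, holds N1, C7, C3, C2 and O6 in one ring, linked through C7-N1, C7-C3, C3-C2, O6-C2 and N1-O6. In that ring C7 is a methylene group between N1 and C3, and C3 still bears its hydrogen. The tert-butyl group remains on N1 and the hydroxymethyl group on C2, and the product carries neither of the formal charges of the nitrone. At the saddle point the reacting atoms form a ring of five atoms. The question now is how far C7-C3 and O6-C2 have come there.

Counted from the complex of the two partners, the energies are electronic, at B3LYP-D3(BJ)/def2-SVP in the gas phase; how far a bond has come is measured by the share made of its change in Wiberg bond order from end to end of the path. The barrier comes to 15.5 kcal/mol, the reaction energy to -37.4 kcal/mol. At the saddle point C7-C3 measures 2.06 Å (bond order 0.42) and O6-C2 measures 2.25 Å (bond order 0.27). On the mean the two forming bonds have come 33% of their way at the saddle point; the 223 steps of its class computed alike show a median of 31%, eight of ten between 28% and 33%: this step lies at the upper edge of that span, within a point of its end. These steps split at their median reaction energy, -43.3 kcal/mol: the more downhill half has its saddle points at a median of 29%, the other half at 32%: in this class the bonds have come less far at the saddle points of the more downhill steps; this step is of the less downhill half. Beside two other classes computed alike, from the most downhill on, each with its median reaction energy and the median of how far the bonds have come at its saddle points: this step's own class, 223 steps: -43.3 kcal/mol, 31%; 2,117 steps of the kind a Claisen-type [3,3]-sigmatropic rearrangement of an allyl vinyl or allyl aryl ether, sulfide or amine: -16.3 kcal/mol, 44%; 210 steps of the kind an electrocyclic ring opening of a cyclobutene: -9.5 kcal/mol, 45%. Within 3 points of the median of this step's class: there lie eight of ten or more of its steps, and so much a next step of the class has to allow for; less far the more downhill that next step is.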